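What sits at the reacting atoms of `CC/[CH:9]=[N+:1](/C)[O-:3]` and `COC(=O)OC[C:8]#[CH:4]`? C9 carries an ethyl group and one hydrogen and is doubly bonded to N1. N1 carries a methyl group and the formal positive charge, and O3 carries the formal negative charge. On the other molecule C4 carries one hydrogen, and C8 carries the methylene group that leads on to the carbonate group.

The step as drawn is `CC/[CH:9]=[N+:1](/C)[O-:3].COC(=O)OC[C:8]#[CH:4]>>CC[C@H:9]1[N:1](C)[O:3][C:8](COC(=O)OC)=[CH:4]1`.

The step drawn here, read from left to right, is a 1,3-dipolar cycloaddition of a nitrone to an alkyne.

Which bonds have to form? C9-C4 and O3-C8 form, and the product holds a ring of five atoms: C9, N1, O3, C8 and C4.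

What could be foreseen from the structures alone? The forecaster reasoned that the carbonate group lies one carbon away from the reacting carbon and pulls only weakly. The forecaster judged the alkyne essentially unactivated. It expected a barrier somewhat above that of an activated alkyne. The forecaster reasoned that giving up an alkyne pi bond and a nitrone pi bond for two new single bonds should be strongly exothermic. It expected a clearly downhill reaction.

Before any number is trusted, what does it count? Unless something else is named, an energy here is an electronic energy at ωB97M-V/def2-TZVP on geometries from B3LYP-D3(BJ)/def2-SVP in the gas phase and a barrier is counted from the separated molecules.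

How high is the saddle point, then? The calculation finds a barrier of 10.4 kcal/mol at ωB97M-V/def2-TZVP//B3LYP-D3(BJ)/def2-SVP in the gas phase, in electronic energy, above the separated molecules.

The blind forecast of 17.0 kcal/mol for the barrier in electronic energy above the separated molecules at ωB97M-V/def2-TZVP//B3LYP-D3(BJ)/def2-SVP in the gas phase was 6.6 kcal/mol too high.

Is that the whole answer? Zero-point energy is the next thing to ask about, and with it the count stands at a barrier of 11.2 kcal/mol at ωB97M-V/def2-TZVP//B3LYP-D3(BJ)/def2-SVP in the gas phase, in electronic energy with zero-point energy, above the separated molecules. Enthalpy brings a barrier of 10.9 kcal/mol at ωB97M-V/def2-TZVP//B3LYP-D3(BJ)/def2-SVP in the gas phase, in enthalpy, above the separated molecules.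

And free energy? Here the step shows a barrier of 23.5 kcal/mol at ωB97M-V/def2-TZVP//B3LYP-D3(BJ)/def2-SVP in the gas phase, in free energy (harmonic, 1 atm), above the separated molecules.

Can the soft vibrations be trusted as harmonic? The treatment of low modes after Grimme gives each vibration an entropy between that of a harmonic oscillator and that of a free rotor, closer to the rotor the softer the vibration, while zero-point energy and enthalpy stay harmonic. With this treatment the step shows a barrier of 24.7 kcal/mol at ωB97M-V/def2-TZVP//B3LYP-D3(BJ)/def2-SVP in the gas phase, in free energy (low modes after Grimme, 1 atm), above the separated molecules.

What does the standard state do? Changing it brings a barrier of 21.6 kcal/mol at ωB97M-V/def2-TZVP//B3LYP-D3(BJ)/def2-SVP in the gas phase, in free energy (harmonic, 1 M), above the separated molecules, and beside it a barrier of 22.8 kcal/mol at ωB97M-V/def2-TZVP//B3LYP-D3(BJ)/def2-SVP in the gas phase, in free energy (low modes after Grimme, 1 M), above the separated molecules.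

From where should the count begin? The two partners also form a complex, and from that minimum the step shows a barrier of 18.3 kcal/mol at ωB97M-V/def2-TZVP//B3LYP-D3(BJ)/def2-SVP in the gas phase, in electronic energy, above the complex of the two partners. In free energy the same start gives a barrier of 19.7 kcal/mol at ωB97M-V/def2-TZVP//B3LYP-D3(BJ)/def2-SVP in the gas phase, in free energy (harmonic, 1 atm), above the complex of the two partners.

How far apart do the two zeros lie? Counted from the complex of the two partners the barrier in electronic energy at B3LYP-D3(BJ)/def2-SVP in the gas phase is 11.3 kcal/mol higher than counted from the separated molecules. One caution: in a basis of this size each partner borrows the other's basis functions once the two are close, which lowers the complex and the transition state by a few kcal/mol against the separated molecules (basis-set superposition).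

Where does the step lead? The path ends with a reaction energy of -40.5 kcal/mol at B3LYP-D3(BJ)/def2-SVP in the gas phase, in electronic energy, between the minima at the two ends of the path. The step also shows a reaction energy of -44.5 kcal/mol at ωB97M-V/def2-TZVP//B3LYP-D3(BJ)/def2-SVP in the gas phase, in electronic energy, between the minima at the two ends of the path. Its two sides differ by a reaction energy of -52.4 kcal/mol at ωB97M-V/def2-TZVP//B3LYP-D3(BJ)/def2-SVP in the gas phase, in electronic energy, between the separate, relaxed molecules of the two sides.

The blind forecast of -36.0 kcal/mol for the reaction energy in electronic energy between the separate, relaxed molecules of the two sides at ωB97M-V/def2-TZVP//B3LYP-D3(BJ)/def2-SVP in the gas phase was 16.4 kcal/mol too high.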